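How far does the barrier of this cycloaddition move when the methoxymethyl group on the alkyne's side chain is exchanged for a 3-furyl group?

Let us start with what the drawings show. The methoxymethyl member is `c1ccc([CH:1]=[N+:6]=[N-:8])cc1.COCC[C:5]#[CH:9]>>COCC[C:5]1=[CH:9][N:8]=[N:6][C@@H:1]1c1ccccc1`. The 3-furyl member is `c1ccc([CH:1]=[N+:6]=[N-:8])cc1.c1cc(C[C:5]#[CH:9])co1>>c1ccc([C@H:1]2[N:6]=[N:8][CH:9]=[C:5]2Cc2ccoc2)cc1`. Both use one diazo compound, `c1ccc([CH:1]=[N+:6]=[N-:8])cc1`, whose C1 carries a phenyl ring and one hydrogen. On the alkyne, C9 is the end carbon and bears a hydrogen. The inner carbon, C5, bears a methylene group in both members. The two reactions part only beyond that methylene, which carries the methoxymethyl group in one member and the 3-furyl ring in the other. The change therefore sits further off: it touches no atom that gains a bond, and it stands one carbon away from C5. Two new bonds form, C1-C5 and N8-C9, and the product holds a five-membered ring.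

From these structures the forecaster reasoned that saturated carbon would insulate each group from the triple bond. It judged the furylmethyl group to be somewhat more withdrawing than the alkoxyethyl chain. It reasoned that a mildly electron-poorer alkyne would be marginally more reactive toward the diazo compound. The forecaster pictured the flat furan ring leaning against the phenyl ring of the diazo compound, which would lower the barrier a little. The flexible chain was thought to offer less such contact. The forecaster expected both effects to be small and to point the same way, with the two barriers close together and the 3-furyl member below the other.

In the calculation, the setting, unless another is named: electronic energy, ωB97M-V/def2-TZVP//B3LYP-D3(BJ)/def2-SVP, the gas phase, with a barrier measured from the separated molecules. On the order of the two barriers, the blind forecast that the 3-furyl member would have the lower barrier holds: the barrier in electronic energy above the separated molecules at ωB97M-V/def2-TZVP//B3LYP-D3(BJ)/def2-SVP in the gas phase for the 3-furyl member, 16.2 kcal/mol, is lower than that for the methoxymethyl member, 18.4 kcal/mol. The blind forecast of 1.0 kcal/mol for the gap by which the 3-furyl member would lie below the other, both barriers taken in electronic energy above the separated molecules at ωB97M-V/def2-TZVP//B3LYP-D3(BJ)/def2-SVP in the gas phase, came out 1.2 kcal/mol too small, which counts as a hit. For your exchange of groups, the barrier in electronic energy above the separated molecules at ωB97M-V/def2-TZVP//B3LYP-D3(BJ)/def2-SVP in the gas phase of the 3-furyl member lies 2.2 kcal/mol below that of the methoxymethyl member.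

Now let us look at the transition states, where the reacting atoms form a ring of five atoms. By bond order is meant the Wiberg bond order in the IAO basis, by charge the IAO charge, at B3LYP-D3(BJ)/def2-SVP. C5 carries the changed chain. The bonds to ask about are C1-C5 and N8-C9. At the transition state of the methoxymethyl member, C1-C5 and N8-C9 are about equally far along. Setting the two members side by side, the two members are about the same in the mean share of their change in bond order that the two forming bonds have made, the charge on C1, the charge on N8, the charge on C5, the charge on C9 and the synchronicity, all at the transition state. On the position along the path, the transition state is early in both members.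

The step ends in the ring, and there the reaction energy in electronic energy between the separate, relaxed molecules of the two sides at ωB97M-V/def2-TZVP//B3LYP-D3(BJ)/def2-SVP in the gas phase for the methoxymethyl member, -54.0 kcal/mol, and that for the 3-furyl member, -54.7 kcal/mol, are about the same. One other pair of barriers remains: the barrier in electronic energy above the separated molecules at B3LYP-D3(BJ)/def2-SVP in the gas phase for the 3-furyl member, 12.0 kcal/mol, is lower than that for the methoxymethyl member, 14.3 kcal/mol.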